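Which groups sit on the reacting atoms? The azide `COC[N:3]=[N+:7]=[N-:2]` has a chain of three nitrogens, N3, N7 and N2. N3 carries a methylene group, and the methylene carbon carries the oxygen of a methoxy group. N7, in the middle of the chain, bears a formal positive charge. N2, at the far end, bears a formal negative charge and carries no further group. In `[N:5]#[C:6]c1ccc(OC(F)(F)F)cc1`, C6 of the cyano group is bonded to a benzene ring, and that ring carries a trifluoromethoxy group at the position para to C6. N5 is bonded to C6 alone.

What does the step draw? The reaction is `COC[N:3]=[N+:7]=[N-:2].FC(F)(F)Oc1ccc([C:6]#[N:5])cc1>>COC[n:3]1[n:7][n:2][n:5][c:6]1-c1ccc(OC(F)(F)F)cc1`.

The step drawn here, read from left to right, is a 1,3-dipolar cycloaddition of an organic azide to a cyano group.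

Which new bonds link the two molecules? Two bonds form. N3-C6 links the nitrogen that carries the methylene group to the cyano carbon, and N2-N5 links the far end of the azide chain to the cyano nitrogen.

What changes inside each molecule? In the azide, N3-N7 drops to a single bond. In the cyano group, C6-N5 is a triple bond on the left of the arrow and drops to a double bond.

What is new in the product `COC[n:3]1[n:7][n:2][n:5][c:6]1-c1ccc(OC(F)(F)F)cc1`? It has a ring of five atoms, three from the azide and two from the cyano group. N3 now bears the methoxymethyl group as well as its two ring neighbours, and C6 bears the benzene ring with its trifluoromethoxy group. The formal charges of the azide are gone.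

One level throughout, B3LYP-D3(BJ)/def2-SVP, geometries and harmonic frequencies included; 298.15 K, ideal gases at 1 atm each; in this class two molecules meet at the saddle point; each barrier is taken from the separated molecules.

Three terms lead from the electronic barrier to the free energy of activation: zero-point energy, thermal enthalpy, and minus the temperature times the entropy, each as a change.

+14.5 kcal/mol: that is the correction of this step, whose barrier is 19.5 kcal/mol in electronic energy and 34.0 kcal/mol in free energy.

The entropy term alone comes to +14.2 kcal/mol: at the saddle point two molecules move as one unit, and free motion has turned into vibration.

The median of the corrections over 31 counted steps of this class is +13.6 kcal/mol; between +12.8 kcal/mol and +14.3 kcal/mol lie four of five; the step told here lies over that range.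

An estimate for a further step of the class: its electronic barrier and 13.6 kcal/mol on top, give or take 0.8 kcal/mol; at least four counted steps in five bear that out.

On this step the rule predicts 33.1 kcal/mol, the calculation finds 34.0 kcal/mol, 0.9 kcal/mol away, outside the margin.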